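`CC(C)O/[CH:8]=[CH:2]\[CH2:1][O:7][C:6]#[N:5]>>CC(C)O[C@@H:8]([CH:2]=[CH2:1])[N:5]=[C:6]=[O:7]`

`c1cc(/[CH:8]=[CH:2]\[CH2:1][O:7][C:6]#[N:5])ccn1>>c1cc([C@@H:8]([N:5]=[C:6]=[O:7])[CH:2]=[CH2:1])ccn1`

The two reactions shown share their class: either one, taken from left to right as drawn, is a [3,3]-sigmatropic rearrangement of an allylic cyanate or thiocyanate to an isocyanate or isothiocyanate.

The single change between the two structures is the group on C8: an isopropoxy group in the isopropoxy member, a 4-pyridyl ring in the 4-pyridyl member. The left-hand side of each reaction is an allylic cyanate, in which C8 and C2 form the alkene, C2 is joined to the methylene carbon C1, and C1 carries the cyanate group through O7, with C6 joined to O7 and to the terminal N5. The right-hand side is an isocyanate, in which N5 stands on C8, O7 is the terminal atom of the isocyanate group, and C2 and C1 form a vinyl group on C8. In both reactions the N5-C8 bond is new and the O7-C1 bond is lost. C1-C2 rises to a double bond, and C2-C8 drops to a single bond. C6-O7 rises to a double bond, and the triple bond N5-C6 becomes a double bond. The changed group stands directly on C8, an atom whose bonds change, on both sides of each reaction. The isopropoxy group is attached through its oxygen atom, and the 4-pyridyl ring through the ring carbon opposite its nitrogen atom.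

Two reaction energies within 1.0 kcal/mol of each other are too close to call; otherwise the more negative one is named as the lower; the four reaction energies are electronic energies, computed for the gas phase; for both members the reaction energy is taken between the reactant and the product, each at its lowest located minimum, right-hand side less left-hand side; the same structures, those optimised at B3LYP-D3(BJ)/def2-SVP, are used at both levels.

At B3LYP/def2-SVP the isopropoxy member shows a reaction energy of -25.0 kcal/mol, the 4-pyridyl member one of -28.1 kcal/mol: the 4-pyridyl member is lower in reaction energy by 3.1 kcal/mol.

Taken at B3LYP-D3(BJ)/def2-SVP, the reaction energy is -25.0 kcal/mol in the isopropoxy member's case and -27.9 kcal/mol in the 4-pyridyl member's; the difference comes to 2.9 kcal/mol, and the lower value belongs to the 4-pyridyl member.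

The difference, the 4-pyridyl member's reaction energy less the isopropoxy member's, is what a formal exchange would cost or give: the 4-pyridyl member's reaction forwards together with the isopropoxy member's backwards.

On going from B3LYP/def2-SVP to B3LYP-D3(BJ)/def2-SVP the reaction energy of the isopropoxy member shifts by 0.0 kcal/mol, the one of the 4-pyridyl member by +0.2 kcal/mol; the difference between the two changes by 0.2 kcal/mol, from -3.1 kcal/mol to -2.9 kcal/mol.

Within the class (206 counted pairs from 148 reactions), 0.7 kcal/mol is the median size of a difference's change, 1.0 kcal/mol that of a reaction energy's shift; in eight pairs out of ten the change is 1.4 kcal/mol or less; a lower member is named at B3LYP/def2-SVP in 144 pairs; at B3LYP-D3(BJ)/def2-SVP that member stays lower in 125, gives way in none, and the call is too close in 19; this pair is part of that count.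

For a pair of the class that was not counted, take the difference at B3LYP-D3(BJ)/def2-SVP to be its value at B3LYP/def2-SVP: within 1.4 kcal/mol of that value eight times out of ten; the ranking is kept in 125 of 144 ranked pairs; the 0.7 kcal/mol of a difference compares with 1.0 kcal/mol for a reaction energy on its own: larger, though not double; the counts compare one setting with the other and give no verdict on either level.

This pair: a change of 0.2 kcal/mol in the difference, within the 1.4 kcal/mol that covers eight pairs in ten; the ranking is the same both times: the 4-pyridyl member lies lower at B3LYP/def2-SVP and at B3LYP-D3(BJ)/def2-SVP.

How often such an estimate holds was counted on some computed cases of the class; for further cases it may hold less often.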